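I read the drawing before anything else: `Fc1ccc(/[CH:1]=[CH:4]/[CH2:3][B:8]2OCCO2)cc1>>Fc1ccc([C@H:1]([CH:4]=[CH2:3])[B:8]2OCCO2)cc1`. C1 carries the fluorinated benzene ring and is double-bonded to C4. C4 bears one hydrogen and links C1 to C3. C3 is a methylene carbon, and it holds B8. B8 sits in a five-membered ring with two oxygens and a two-carbon bridge. On the right of the arrow, B8 stands on C1, and C1 still carries the benzene ring. C4 and C3 make a vinyl group there. So I commit: B8-C1 forms and B8-C3 breaks. C3-C4 rises to a double bond and C4-C1 drops to a single bond. As drawn, from left to right, this step is a 1,3-borotropic shift of an allylboron compound.

What should happen, going by the structures alone? The forecaster pictured B8 reaching over the allyl unit through its empty p orbital. It reasoned that B8 would be partly attached to C1 and C3 at the transition state. The forecaster reasoned that bond making and bond breaking would be two parts of one cyclic electron reorganisation. It expected the two bonds to change together, in one stage. The forecaster argued that the oxygens on B8 would blunt its acidity. That should push the barrier up. The forecaster reasoned that the conjugation of the ring with C1-C4 would be lost. So the step should cost energy overall, and the transition state should lie late. It guessed the height from the damped boron and the lost conjugation.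

Now I follow the path. What follows is electronic energy at B3LYP-D3(BJ)/def2-SVP in the gas phase wherever nothing else is named, with each barrier counted from the minimum at the reactant end of the path. By bond order is meant the Wiberg bond order in the IAO basis, by charge the IAO charge. I put my eye on B8-C1 and B8-C3. 3% into the stretch of the path in which the bonds change, the electronic energy at B3LYP-D3(BJ)/def2-SVP in the gas phase stands at 17.8 kcal/mol above the minimum at the reactant end of the path; B8-C1 is 2.49 Å long (bond order 0.09), B8-C3 is 1.57 Å long (0.92).

Where does the transition state lie? The transition state lies at 52% of the stretch of the path in which the bonds change. The blind forecast that the transition state would be late does not hold: judged by how far the bond changes have come, the transition state is central.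

The height of that saddle point is my next commitment. The calculation gives a barrier in electronic energy above the minimum at the reactant end of the path at B3LYP-D3(BJ)/def2-SVP in the gas phase that comes to 42.1 kcal/mol. Beside it stands a barrier in electronic energy above the minimum at the reactant end of the path at ωB97M-V/def2-TZVP//B3LYP-D3(BJ)/def2-SVP in the gas phase that comes to 40.5 kcal/mol. The blind forecast of 33.0 kcal/mol for the barrier in electronic energy above the minimum at the reactant end of the path at B3LYP-D3(BJ)/def2-SVP in the gas phase lies 9.1 kcal/mol under the calculated value.

How far along is each boron bond at the transition state? B8-C3 and B8-C1 are about equally far along at the transition state. Where do B8-C1 and B8-C3 each reach the middle of their change? B8-C1 reaches half of its change at 50% of the stretch of the path in which the bonds change, and B8-C3 reaches half of its change at 49% of that stretch. On the sequence of the two, the blind forecast that the two bonds would change together along the path is left without a verdict here. Next, the shape: the forecast that the path would run in one stage holds: along the path the bonds change in one stage.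

I return to B8-C1 and B8-C3 once more. 97% into the stretch of the path in which the bonds change, the electronic energy at B3LYP-D3(BJ)/def2-SVP in the gas phase stands at 22.4 kcal/mol above the minimum at the reactant end of the path; B8-C1 is 1.57 Å long (bond order 0.88), B8-C3 is 2.54 Å long (0.08). The point at 97% of that stretch is not the path's end: its energy stands 16.4 kcal/mol above the minimum at the product end of the path. The step carries a 6.0 kcal/mol reaction energy in electronic energy between the minima at the two ends of the path at B3LYP-D3(BJ)/def2-SVP in the gas phase.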